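Start with the groups in `O=[N+]([O-])[C:1](/[CH:4]=[CH:2]\[CH:8]=[CH2:3])=[C:9]=[O:5]>>O=[N+]([O-])[C:1]1=[CH:4][CH:2]=[CH:8][CH2:3][C:9]1=[O:5]`: C1 carries a nitro group and stands at the substituted end of the ketene unit, whose central carbon C9 bears the oxygen O5. The step drawn here, read from left to right, is a six-electron ring closure of a dienylketene to a cyclohexa-2,4-dienone.

C1 also carries the diene chain, which runs from C4 through C2 and C8 to C3. C4, C2 and C8 each bear one hydrogen, and C3 is a methylene end with two. The double bond between C4 and C2 is drawn cis, with C1 and C8 on the same side of it. The chain bears no further substituent. In the nitro group, the nitrogen has a formal positive charge and one oxygen a formal negative charge, on both sides of the arrow, and none of the bonds of this group is among those that change. The two molecules are isomers, with no atom gained or lost, and no hydrogen changes its carbon.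

One bond forms: C9-C3, the link between the central ketene carbon and the methylene end of the chain. No bond breaks outright. C9-C1 drops to a single bond, as do C4-C2 and C8-C3. C1-C4 rises to a double bond, and so does C2-C8. C9-O5 is drawn as a double bond on both sides. The product `[O:5]=[C:9]1[CH2:3][CH:8]=[CH:2][CH:4]=[C:1]1[N+](=O)[O-]` has a new six-membered ring, in which C9 is a ketone carbon, C3 is a methylene carbon between C8 and C9, and C1 is a double-bonded ring carbon bearing the nitro group.

Both barriers are electronic energies in the gas phase, counted from the reactant at its lowest located minimum, on geometries from B3LYP-D3(BJ)/def2-SVP. Between M06-2X/def2-TZVP and ωB97M-V/def2-TZVP this step's barrier moves by -0.1 kcal/mol: from 11.0 kcal/mol to 10.9 kcal/mol. The 66 steps of its class computed alike show -0.7 kcal/mol in the median for that change, eight of ten between -1.1 kcal/mol and -0.5 kcal/mol: this step lies over the upper end of that span. For a next step of this class computed alike: add the class's median to the barrier at M06-2X/def2-TZVP and allow for 0.4 kcal/mol: in eight of ten or more of these steps the sum lay that near the barrier at ωB97M-V/def2-TZVP. On this step itself 11.0 kcal/mol with the median added gives 10.3 kcal/mol, 0.6 kcal/mol from the 10.9 kcal/mol at ωB97M-V/def2-TZVP: outside that allowance; with nothing added the two barriers lie 0.1 kcal/mol apart; this step is one of the 66 steps counted.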